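How much of the new ring already exists at the top of the barrier? I start from the drawing, and I keep to it. The reaction: `Clc1ccc([N:5]=[N+:6]=[N-:4])cc1.CO/[CH:2]=[CH:7]/C=O>>CO[C@H:2]1[N:5](c2ccc(Cl)cc2)[N:6]=[N:4][C@@H:7]1C=O`. The step drawn here, read from left to right, is a 1,3-dipolar cycloaddition of an azide to an alkene. Partner A is `[N-:4]=[N+:6]=[N:5]c1ccc(Cl)cc1`, which bears N4, N5 and N6, and partner B is `CO/[CH:2]=[CH:7]/C=O`, which bears C2 and C7.

I read the product now. Its ring has five atoms: C2, N5, N6, N4 and C7. Two bonds form, N5-C2 and N4-C7. C2-C7 drops to a single bond. N5-N6 drops to a single bond as well. N5 carries the chlorophenyl ring. C2 carries the methoxy group. C7 carries the aldehyde group. N4 carries no substituent at all. The two alkene carbons differ, and so do the two azide ends.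

I have open questions. How far has each new bond come at the saddle point? What is the cost of bending each partner? Where does the step end?

I take the path. The path has a single stage. At the saddle point I check the new bonds. N5-C2 at the transition state, 2.08 Å, is shorter than N4-C7, 2.14 Å. Against that, the product has N5-C2 measuring 1.46 Å at the product end of the path and N4-C7 measuring 1.48 Å. I want bond orders next. The charges are IAO charges and the bond orders are of Wiberg's kind, in the IAO basis, at B3LYP-D3(BJ)/def2-SVP. The bond order of N5-C2 at the transition state, 0.35, and that of N4-C7, 0.37, are about the same. On average the two forming bonds stand at 37% of their change in bond order at the transition state. The bonds already present carry a bond order of 1.38 for N5-N6, a bond order of 1.33 for C2-C7 and a bond order of 2.05 for N4-N6. Where does this point lie between reactant and product? The transition state is early.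

Now I ask how high the top is. The setting, unless another is named: electronic energy, ωB97X-D/def2-TZVP//B3LYP-D3(BJ)/def2-SVP, the gas phase, with a barrier measured from the separated molecules. The calculation gives a barrier that comes to 22.8 kcal/mol above the separated molecules, in electronic energy at ωB97X-D/def2-TZVP//B3LYP-D3(BJ)/def2-SVP in the gas phase. What does it cost to bend each partner into shape, and what comes back when they meet? The 24.4 kcal/mol of electronic energy to distort partner A, the 9.7 kcal/mol of electronic energy to distort partner B and the electronic interaction energy of -20.7 kcal/mol between them add up to the barrier of 13.4 kcal/mol in electronic energy above the separated molecules at B3LYP-D3(BJ)/def2-SVP in the gas phase. Which frontier pairing has the smaller gap? The gap from the HOMO of partner A to the LUMO of partner B at B3LYP-D3(BJ)/def2-SVP, 5.0 eV, is smaller than the gap from the HOMO of partner B to the LUMO of partner A at B3LYP-D3(BJ)/def2-SVP, 5.4 eV. Last, where does the step end? It ends with a reaction energy that comes to -20.3 kcal/mol between the separate, relaxed molecules of the two sides, in electronic energy at ωB97X-D/def2-TZVP//B3LYP-D3(BJ)/def2-SVP in the gas phase.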